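Which bonds have to be made and which broken in `C1CC[CH:2]=[C:9]([CH:8]=[CH2:7])C1.[CH2:4]=[S:1]>>C1CC[C@@H:2]2[C:9](=[CH:8][CH2:7][CH2:4][S:1]2)C1`? The step drawn here, read from left to right, is a hetero-Diels-Alder reaction of a diene with a thiocarbonyl compound. Two bonds form, C7-C4 and C2-S1, and no pair of bonded atoms comes apart. What are the molecules on the left? The diene `[CH2:7]=[CH:8][C:9]1=[CH:2]CCCC1` is a cyclohexene ring with its double bond between C2 and C9, and C9 carries a vinyl group made of C8 and C7. Its partner `[CH2:4]=[S:1]` is thioformaldehyde: a methylene carbon, C4, double-bonded to the sulfur S1. And on the right? You find one molecule, `[CH:8]1=[C:9]2CCCC[C@H:2]2[S:1][CH2:4][CH2:7]1`, a bicycle in which a new six-membered ring of S1, C2, C9, C8, C7 and C4 shares the C2-C9 edge with the carbocycle. What becomes of the double bonds? C4-S1 drops to a single bond, C7-C8 drops to a single bond and C9-C2 drops to a single bond, while C8-C9 rises to a double bond. Now look at what sits at the reacting atoms. C7 and C4 are both methylene ends, with two hydrogens each. C2 bears one hydrogen, and on the product side it is a stereocentre, drawn in one configuration. S1 bears no hydrogen. Throughout this class two molecules become one; geometries, harmonic frequencies and energies are all computed at B3LYP-D3(BJ)/def2-SVP in the gas phase; for both reaction energies the reactant side's energy is taken off the product side's: a difference between the separate, relaxed molecules of the two sides; for the free energies every species is an ideal gas at 1 atm and 298.15 K; the entropy term is minus the temperature times the change of entropy, product side less reactant side, a plus sign for entropy lost. This step has an electronic reaction energy of -46.4 kcal/mol; in free energy it stands at -28.3 kcal/mol: a correction of +18.1 kcal/mol. One molecule is left where two moved and turned freely, their lost motion now vibration: the entropy term alone comes to +14.3 kcal/mol; the rest of the correction, +3.8 kcal/mol, is zero-point energy and thermal enthalpy. Whatever the class, over 30,148 computed steps in which two molecules become one, the largest with 28 non-hydrogen atoms, the median of the corrections is +18.1 kcal/mol and four in five fall between +16.0 kcal/mol and +19.8 kcal/mol; so the rule by the count of molecules reads, for a step of no known class: its electronic reaction energy plus 18.1 kcal/mol, with 2.1 kcal/mol as the margin. That count is mostly of cycloadditions, though, and a whole class of any kind can lie outside its margin, often at about 15 kcal/mol. +17.9 kcal/mol is the median correction of 160 counted steps of this one class; four in five of them lie from +16.9 kcal/mol to +18.9 kcal/mol; this step's own correction lies inside that range. The class's rule gives a further step's reaction energy in free energy as its electronic reaction energy plus 17.9 kcal/mol, and its margin is 1.0 kcal/mol, that range's farthest reach from its median, which covers at least four in five of the counted steps; a margin here is on the correction alone, not on the reaction energy's own accuracy. On this step the rule by the count of molecules gives -28.3 kcal/mol, which is the computed value to the tenth. With the class known, -46.4 kcal/mol plus 17.9 kcal/mol comes to -28.5 kcal/mol, which leaves 0.2 kcal/mol to the computed -28.3 kcal/mol, inside the class's margin of 1.0 kcal/mol; on this step the rule by the count of molecules is the closer of the two.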